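`[CH2:5]=[N+:2]=[N-:9].FC(F)[C:3]#[CH:8]`

How high is the barrier of this step, and how far does the number depend on the level of theory?

Let us begin with the ring of atoms in which the bonds change: at the saddle point the reacting atoms C5, N2, N9, C3 and C8 form a ring of five atoms, and you can find each of them in the labelled reaction `[CH2:5]=[N+:2]=[N-:9].FC(F)[C:3]#[CH:8]>>FC(F)[C:3]1=[CH:8][CH2:5][N:2]=[N:9]1`. The step drawn here, read from left to right, is a 1,3-dipolar cycloaddition of a diazo compound to an alkyne.

Read the left side atom by atom. In `[CH2:5]=[N+:2]=[N-:9]` the methylene carbon C5 is bonded to N2, and N2 is bonded to the terminal N9. In `[CH:8]#[C:3]C(F)F` a triple bond joins C3, which carries the difluoromethyl group, to C8, which carries a hydrogen. Now look at the right side, `FC(F)[C:3]1=[CH:8][CH2:5][N:2]=[N:9]1`. Two new bonds close the ring, C5-C8 and N9-C3. C5-N2 drops to a single bond. C8-C3 is drawn as a double bond there, where the left side has it triple.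

All of that comes from the drawing alone. For energies we need the calculation, so note how it was built: the saddle point and the minima on both sides were optimised at B3LYP-D3(BJ)/def2-SVP, and each other level below is a single point on those geometries. Two questions are open. How high is the barrier at each level? And what reaction energy does each level give?

Here the level is B3LYP-D3(BJ)/def2-SVP in the gas phase, energies are told in electronic energy and a barrier is measured from the separated molecules, save where something else is named. Start with the level of the geometries themselves. The calculation finds a barrier of 9.6 kcal/mol at B3LYP-D3(BJ)/def2-SVP in the gas phase, in electronic energy, above the separated molecules. For the overall step there is a reaction energy of -58.6 kcal/mol at B3LYP-D3(BJ)/def2-SVP in the gas phase, in electronic energy, between the separate, relaxed molecules of the two sides.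

Now take the other levels in pairs, each pair with one functional and two basis sets. The first pair is M06-2X/6-311+G(d,p) and M06-2X/def2-TZVP. It opens with a barrier of 11.9 kcal/mol at M06-2X/6-311+G(d,p)//B3LYP-D3(BJ)/def2-SVP in the gas phase, in electronic energy, above the separated molecules. Beside that stands a reaction energy of -58.7 kcal/mol at M06-2X/6-311+G(d,p)//B3LYP-D3(BJ)/def2-SVP in the gas phase, in electronic energy, between the separate, relaxed molecules of the two sides. Now the shift: from B3LYP-D3(BJ)/def2-SVP to M06-2X/6-311+G(d,p)//B3LYP-D3(BJ)/def2-SVP the barrier, counted from the separated molecules, rises by 2.3 kcal/mol; both barriers are in electronic energy in the gas phase. The second member brings a barrier of 13.7 kcal/mol at M06-2X/def2-TZVP//B3LYP-D3(BJ)/def2-SVP in the gas phase, in electronic energy, above the separated molecules. Alongside it comes a reaction energy of -56.6 kcal/mol at M06-2X/def2-TZVP//B3LYP-D3(BJ)/def2-SVP in the gas phase, in electronic energy, between the separate, relaxed molecules of the two sides. Once again we note the shift: from B3LYP-D3(BJ)/def2-SVP to M06-2X/def2-TZVP//B3LYP-D3(BJ)/def2-SVP the barrier, counted from the separated molecules, rises by 4.1 kcal/mol; both barriers are in electronic energy in the gas phase.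

The second pair is ωB97X-D/6-311+G(d,p) and ωB97X-D/def2-TZVP, and we walk through it the same way. Its opening entry is a barrier of 13.0 kcal/mol at ωB97X-D/6-311+G(d,p)//B3LYP-D3(BJ)/def2-SVP in the gas phase, in electronic energy, above the separated molecules. With it goes a reaction energy of -61.3 kcal/mol at ωB97X-D/6-311+G(d,p)//B3LYP-D3(BJ)/def2-SVP in the gas phase, in electronic energy, between the separate, relaxed molecules of the two sides. Here the shift is this: from B3LYP-D3(BJ)/def2-SVP to ωB97X-D/6-311+G(d,p)//B3LYP-D3(BJ)/def2-SVP the barrier, counted from the separated molecules, rises by 3.4 kcal/mol; both barriers are in electronic energy in the gas phase. The last level in our walk yields a barrier of 14.6 kcal/mol at ωB97X-D/def2-TZVP//B3LYP-D3(BJ)/def2-SVP in the gas phase, in electronic energy, above the separated molecules. Next to it stands a reaction energy of -59.6 kcal/mol at ωB97X-D/def2-TZVP//B3LYP-D3(BJ)/def2-SVP in the gas phase, in electronic energy, between the separate, relaxed molecules of the two sides. To close the pair, from B3LYP-D3(BJ)/def2-SVP to ωB97X-D/def2-TZVP//B3LYP-D3(BJ)/def2-SVP the barrier, counted from the separated molecules, rises by 5.0 kcal/mol; both barriers are in electronic energy in the gas phase.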